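`CO[B:7](OC)[CH2:6][C:9](C1OCCO1)=[O:4]`

B7-O4 has to form and B7-C6 has to break, as you read off this reaction: `CO[B:7](OC)[CH2:6][C:9](C1OCCO1)=[O:4]>>CO[B:7](OC)[O:4][C:9](C1OCCO1)=[CH2:6]`. The step drawn here, read from left to right, is a 1,3-shift of boron from carbon to oxygen in an alpha-boryl ketone.

What is the reactant? Take it from the boron end. B7 bears three substituents: two methoxy groups, each joined through its oxygen, and the methylene carbon C6. Boron therefore has two bonds to oxygen and one to carbon, and no atom in the molecule carries a formal charge. What stands on C6? Two hydrogens, B7 and the carbonyl carbon C9. And on C9? O4 by a double bond, C6 by a single bond, and a saturated five-membered ring as the third substituent. That ring holds three carbons and two oxygens. Its carbon bonded to C9 bears one hydrogen and stands between the two ring oxygens, and the other two ring carbons are both methylene groups. What about O4? As drawn in the reactant, its one neighbour is C9.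

Which bonds change? B7-O4 forms and B7-C6 breaks. C6-C9 rises to a double bond, and C9-O4 drops to a single bond. Do the substituents take part? The two methoxy groups stay on B7 and the ring stays on C9, with each of their bonds intact as drawn.

What is new in the product? B7 now bears three oxygens and no carbon, O4 links B7 to C9, and C6 is a terminal methylene carbon, double-bonded to C9.

Both barriers count from the reactant at its lowest located minimum, at B3LYP-D3(BJ)/def2-SVP in the gas phase, with geometries and harmonic frequencies of that level; in this class one molecule passes through the saddle point. Added here is the change in zero-point energy, the energy that a molecule's vibrations keep even at absolute zero. A correction of -1.8 kcal/mol leads from 33.9 kcal/mol in electronic energy to 32.1 kcal/mol with zero-point energy. 59 reactions of the class are counted: their median correction is -0.8 kcal/mol, and four of five run from -2.0 kcal/mol to -0.1 kcal/mol. A margin of 1.2 kcal/mol around the electronic barrier less 0.8 kcal/mol took in at least four in five of these reactions: keep it for a further reaction. For this reaction the median correction gives 33.1 kcal/mol, the computed barrier 32.1 kcal/mol: a gap of 1.0 kcal/mol, inside the margin.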